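In `[CH:2]#[N+:1][CH2-:9].CC[C:7]#[C:6]C>>CC[C:7]1=[C:6](C)[CH:2]=[N:1][CH2:9]1` the bonds to be made are C2-C6 and C9-C7; no bond has to be broken outright, and no atom is lost. As drawn, from left to right, this step is a 1,3-dipolar cycloaddition of a nitrile ylide to an alkyne. The ylide, `[CH:2]#[N+:1][CH2-:9]`, is a chain of three heavy atoms: C2, N1 and C9. C2 is one end of this chain; it carries one hydrogen and is tied to N1 by a triple bond as drawn. N1 stands in the middle and bears the formal positive charge. C9 is the other end, a methylene carbon with the formal negative charge, attached to N1 by a single bond. Neither end of the ylide carries a carbon substituent. The alkyne, `CC[C:7]#[C:6]C`, has five carbons. Its triple bond, C6-C7, stands between a methyl group on C6 and an ethyl group on C7, and neither of these two carbons bears hydrogen. The labels fix the pairing of the ends: C2 bonds to the methyl-bearing C6, and C9 bonds to the ethyl-bearing C7. Both new bonds join carbon to carbon. The product, `CC[C:7]1=[C:6](C)[CH:2]=[N:1][CH2:9]1`, is a neutral ring of five atoms, four carbons and one nitrogen, and the formal charges on N1 and C9 are gone. In this ring C6-C7 is a double bond, with the methyl group still on C6 and the ethyl group still on C7. C2 keeps its hydrogen and has a double bond to N1, and C9 is a methylene carbon between N1 and C7. Counted from the separated molecules: electronic energies, gas phase, geometries from B3LYP-D3(BJ)/def2-SVP throughout. This step's barrier is 13.0 kcal/mol at M06-2X/def2-TZVP and 12.4 kcal/mol at ωB97M-V/def2-TZVP: it moves by -0.6 kcal/mol. That move has a median of -0.3 kcal/mol in its class (50 steps computed alike) and runs from -0.8 kcal/mol to +0.2 kcal/mol in eight of ten: this step lies inside that span. The class's median move, -0.3 kcal/mol, is small: what counts on a next step of this class computed alike is the allowance: the barrier at M06-2X/def2-TZVP with the median added came within 0.5 kcal/mol of the barrier at ωB97M-V/def2-TZVP in eight of ten or more of these steps. On this step itself 13.0 kcal/mol with the median added gives 12.7 kcal/mol, 0.3 kcal/mol from the 12.4 kcal/mol at ωB97M-V/def2-TZVP: within that allowance; without the median added the miss is 0.6 kcal/mol; this step is one of the 50 steps counted.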